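`[H]/N=[CH:8]\[N:1]=[C:6](N)[NH2:4]`

The ring in which the bonds change at the saddle point has four atoms: N4, C8, N1 and C6, joined in that order. They belong to this reaction: `[H]/N=[CH:8]\[N:1]=[C:6](N)[NH2:4]>>N[C:6]#[N:1].[H]/N=[CH:8]\[NH2:4]`.

What can be read off the structures? In the reactant `[H]/N=[CH:8]\[N:1]=[C:6](N)[NH2:4]`, C8 is joined to N1, N1 is joined to C6 by a double bond, and C6 carries N4 as one of its two amino groups. In the products, N4-C8 forms, while C8-N1 and C6-N4 break. C6-N1, drawn double in the reactant, is drawn triple in `[N:1]#[C:6]N`. N4 thus passes from C6 to C8, and `[H]/N=C\N` comes away beside `N#CN`.

Where do the structures come from? The saddle point and the minima on both sides were optimised at B3LYP-D3(BJ)/def2-SVP in the gas phase. Every other level here is a single point on those structures.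

How high is the barrier at the level of the geometry, and what is the reaction energy there? For the numbers that now come, energies are given in electronic energy at B3LYP-D3(BJ)/def2-SVP in the gas phase, unless something else is named, and a barrier is counted from the minimum at the reactant end of the path. The calculation arrives at a barrier in electronic energy above the minimum at the reactant end of the path at B3LYP-D3(BJ)/def2-SVP in the gas phase that comes to 79.1 kcal/mol. Between the two ends of the step stands an 18.2 kcal/mol reaction energy in electronic energy between the minima at the two ends of the path at B3LYP-D3(BJ)/def2-SVP in the gas phase.

What does the first of the single points give? This single point yields a barrier in electronic energy above the minimum at the reactant end of the path at B3LYP/def2-SVP//B3LYP-D3(BJ)/def2-SVP in the gas phase that comes to 79.3 kcal/mol. For the two ends of the step, it has a 16.9 kcal/mol reaction energy in electronic energy between the minima at the two ends of the path at B3LYP/def2-SVP//B3LYP-D3(BJ)/def2-SVP in the gas phase. How far apart are the two barriers? Going from B3LYP-D3(BJ)/def2-SVP to B3LYP/def2-SVP//B3LYP-D3(BJ)/def2-SVP, in electronic energy in the gas phase, moves the barrier, counted from the minimum at the reactant end of the path, by 0.2 kcal/mol, which counts as about the same.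

What remains is ωB97M-V/def2-TZVP, where functional and basis set both differ from those of the optimisation. What does it give on these structures? This single point comes out with a barrier in electronic energy above the minimum at the reactant end of the path at ωB97M-V/def2-TZVP//B3LYP-D3(BJ)/def2-SVP in the gas phase that comes to 78.0 kcal/mol. The ends of the step stand apart by a 15.9 kcal/mol reaction energy in electronic energy between the minima at the two ends of the path at ωB97M-V/def2-TZVP//B3LYP-D3(BJ)/def2-SVP in the gas phase. And the distance between this barrier and the one at the level of the geometry? Going from B3LYP-D3(BJ)/def2-SVP to ωB97M-V/def2-TZVP//B3LYP-D3(BJ)/def2-SVP, in electronic energy in the gas phase, lowers the barrier, counted from the minimum at the reactant end of the path, by 1.1 kcal/mol.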